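Reading the drawn reactant, `CC(C)OC[C@@:6]1([Cl:8])[N:9]=[N:1]1`, from the reacting carbon outward: C6 carries a chlorine, Cl8, and a methylene group, and that methylene is bonded to an ether oxygen whose other neighbour is an isopropyl group. The methylene stands between C6 and the oxygen. The other two bonds of C6 go to N9 and N1, and these two nitrogens are joined to each other by a double bond. Neither nitrogen carries anything else. Note to self: the reactant holds a three-membered ring of one carbon and two nitrogens, and every atom in it is drawn with zero formal charge.

The whole step as drawn: `CC(C)OC[C@@:6]1([Cl:8])[N:9]=[N:1]1>>CC(C)OC[C:6][Cl:8].[N:9]#[N:1]`.

As drawn, from left to right, this step is a loss of dinitrogen from a diazirine to a carbene.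

One molecule stands on the left, two on the right. Two bonds break, C6-N9 and C6-N1, and these are the two ring bonds from carbon to nitrogen. Both end at C6, so C6 is the atom that gives up both nitrogens. N9-N1 is the ring bond that stays: drawn double on the left, it rises to a triple bond on the right. C6-Cl8 is drawn as a single bond on both sides, so in the drawn structures Cl8 simply stays on C6. The same goes for the bond from C6 to the methylene and for everything beyond it: the ether oxygen and the isopropyl group are untouched as drawn, and no hydrogen changes place. The new things on the right are these: the ring is gone, C6 is the carbene carbon with two neighbours, Cl8 and the methylene, and N9 and N1 form a separate molecule of dinitrogen, each bonded to the other alone.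

Both barriers count from the reactant at its lowest located minimum, at B3LYP-D3(BJ)/def2-SVP, with geometries and harmonic frequencies of that level, as an ideal gas at 298.15 K and 1 atm; in this class one molecule passes through the saddle point. The Gibbs free energy of activation is the electronic barrier plus the changes in zero-point energy and thermal enthalpy, plus the entropy term, which is minus the temperature times the change in entropy. 34.8 kcal/mol in electronic energy, 31.8 kcal/mol in free energy: a correction of -3.0 kcal/mol. The entropy term alone comes to -0.9 kcal/mol: a single molecule keeps its translation and nearly all its rotation on the way to the saddle point. 53 reactions of the class are counted: their median correction is -2.1 kcal/mol, and four of five run from -2.8 kcal/mol to -1.3 kcal/mol; here it lies under that range. What to try on a further reaction of the class: take off 2.1 kcal/mol, allow a margin of 0.8 kcal/mol; at least four cases in five stayed inside that. What the median correction gives here, 32.7 kcal/mol, misses the computed 31.8 kcal/mol by 0.9 kcal/mol: outside the margin.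

How often such an estimate holds was counted on some computed cases of the class; for further cases it may hold less often.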